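`O=[C:4]=[C:3](C(F)(F)F)C(F)(F)F.[CH:1]#[CH:5]`

C3-C5 and C4-C1 have to be made, and C3-C4 and C1-C5 have to be reduced in order, in `O=[C:4]=[C:3](C(F)(F)F)C(F)(F)F.[CH:1]#[CH:5]>>O=[C:4]1[C:3](C(F)(F)F)(C(F)(F)F)[CH:5]=[CH:1]1`. As drawn, from left to right, this step is a [2+2] cycloaddition of a ketene with an alkyne to a cyclobutenone.

What does the ketene bring to these bonds? C4 is the central atom of its cumulated chain, with a double bond to oxygen on one side and a double bond to C3 on the other. It bears no further substituent. C3 bears two trifluoromethyl groups, each with three fluorine atoms, and the molecule has no hydrogen.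

What does the alkyne bring? C1 and C5 are its two carbons, joined by a triple bond, and each bears one hydrogen. The molecule has no other atoms. As drawn, its two ends are alike, and the labels alone tell them apart.

Which atom bonds to which? C3, the carbon with the two trifluoromethyl groups, forms a new bond to C5. C4, the carbon with the oxygen, forms a new bond to C1. C3-C4 drops to a single bond. C1-C5, a triple bond in the alkyne, is a double bond as drawn in the product.

What is new in the product? A four-membered ring runs through C4, C3, C5 and C1. C4 is now a ring carbonyl carbon, C3 a ring carbon bearing both trifluoromethyl groups, and C5 and C1 the two ring alkene carbons, each bearing its hydrogen.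

Gas phase, electronic energies, barriers from the separated molecules; the geometries come from B3LYP-D3(BJ)/def2-SVP. +3.5 kcal/mol: by so much this step's barrier moves from B3LYP-D3(BJ)/def2-SVP, 26.1 kcal/mol, to B3LYP-D3(BJ)/def2-TZVP, 29.6 kcal/mol. Over 51 steps of the class, computed alike, that change has a median of +2.9 kcal/mol; its middle eight tenths run from +2.2 kcal/mol to +3.8 kcal/mol: this step lies inside that span. In eight of ten or more of these steps the class's median, added to the barrier at B3LYP-D3(BJ)/def2-SVP, gave the barrier at B3LYP-D3(BJ)/def2-TZVP to within 0.9 kcal/mol: on a next step of the class computed alike allow for that much. For this step too the sum came within the allowance: 29.0 kcal/mol, 0.6 kcal/mol from its barrier at B3LYP-D3(BJ)/def2-TZVP; without the median added the miss is 3.5 kcal/mol; this step is one of the 51 steps counted.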